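`COC(=O)[C:3]1=[C:8](C(F)(F)F)[N:2](C)[C:10](=[O:4])[C:5]1=O>>COC(=O)[C:3](/[C:8](C(F)(F)F)=[N:2]/C)=[C:5]=O.[C-:10]#[O+:4]`

`COC(=O)[C:3]1=[C:8](OC(C)C)[N:2](C)[C:10](=[O:4])[C:5]1=[O:7]>>COC(=O)[C:3](/[C:8](OC(C)C)=[N:2]/C)=[C:5]=[O:7].[C-:10]#[O+:4]`

Taken from left to right as drawn, each of the two reactions is a loss of carbon monoxide from a pyrrole-2,3-dione to an imidoylketene.

Both the trifluoromethyl member and the isopropoxy member start from one molecule with a five-membered ring of C3, C8, N2, C10 and C5, in which N2 carries a methyl group, C3 a methyl ester group, and C10 and C5 each a doubly bonded oxygen, O4 being the one on C10. The right-hand side of each member holds two molecules: the open-chain imidoylketene and carbon monoxide, the latter made up of C10 and O4. N2-C10 and C10-C5 are gone from the right-hand side, and the ring is gone with them. N2-C8 rises to a double bond, and C3-C8 drops to a single bond. C5-C3 rises to a double bond, which completes the ketene unit on C3. C10-O4 rises to a triple bond, with a formal negative charge on C10 and a formal positive charge on O4. The one changed group stands on C8: a trifluoromethyl group, bonded through its carbon, in the trifluoromethyl member, and an isopropoxy group, bonded through its oxygen, in the isopropoxy member. On the left-hand side C8 is a ring carbon between N2 and C3; on the right-hand side it is the carbon of the N2-C8 double bond. On both sides the group stands directly on an atom whose bonds change order. The broken bond N2-C10 ends at N2, next to C8, and C10-C5 lies further off.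

The four reaction energies are computed at B3LYP-D3(BJ)/def2-SVP for the gas phase; the four numbers rest on the structures optimised at B3LYP-D3(BJ)/def2-SVP, on which the harmonic frequencies are computed at the same level; either member's reaction energy is a difference between the separate, relaxed molecules of the two sides: right-hand side less left-hand side; reaction energies are ranked with their signs, the more negative being the lower, and not ranked at 1.0 kcal/mol or less apart; in the free energies the temperature is 298.15 K and each molecule is an ideal gas at 1 atm; two product molecules have more free motion than the one reactant had, and only the free energy counts that gain of entropy.

In electronic energy the reaction energy of the trifluoromethyl member is 35.2 kcal/mol and that of the isopropoxy member 41.4 kcal/mol: the trifluoromethyl member is lower in reaction energy by 6.2 kcal/mol.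

In free energy, 19.2 kcal/mol is computed as the reaction energy of the trifluoromethyl member, 25.0 kcal/mol as that of the isopropoxy member: the trifluoromethyl member is lower in reaction energy by 5.8 kcal/mol.

Subtracting the trifluoromethyl member's reaction energy from the isopropoxy member's gives the energy of a formal exchange: the isopropoxy member's reaction forwards, the trifluoromethyl member's backwards.

On going from electronic energy to free energy the reaction energy of the trifluoromethyl member shifts by -16.0 kcal/mol, the one of the isopropoxy member by -16.4 kcal/mol; the difference between the two changes by 0.4 kcal/mol, from +6.2 kcal/mol to +5.8 kcal/mol.

Within the class (252 counted pairs from 158 reactions), one reaction energy shifts by 16.5 kcal/mol and a pair's difference by 0.4 kcal/mol (median sizes); in eight pairs out of ten the difference changes by 0.9 kcal/mol at most; ranking is possible in electronic energy for 196 pairs: in free energy the ranking comes out the same in 190, opposite in none, too close to call in 6; the pairs counted for the class include this pair.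

For a pair of the class that was not counted, estimate the difference in free energy by the one in electronic energy; eight times out of ten the two lie within 0.9 kcal/mol; the lower member stays the lower in 190 of 196 pairs that can be ranked; a difference changes by 0.4 kcal/mol in the median, a reaction energy on its own shifts by 16.5 kcal/mol: at least twice as much; what is measured is the change of the kind of energy, not the error of the harmonic treatment.

Carried over unchanged, this pair's difference would be off by 0.4 kcal/mol, within the 0.9 kcal/mol allowed; and the trifluoromethyl member keeps the lower reaction energy from electronic energy to free energy.

How often such an estimate holds was counted on some computed cases of the class; for further cases it may hold less often.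

With the geometries unchanged, a better level, ωB97M-V/def2-TZVP, gives electronic reaction energies of +24.4 kcal/mol for the trifluoromethyl member and +30.3 kcal/mol for the isopropoxy member.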